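The ring of `CC(C)[C:6]1=[CH:2][CH2:4][N:3]=[N:5][C@@H:9]1C` has six atoms, and its substituents stand on neighbouring carbons. C6 carries an isopropyl group and is doubly bonded to C2, which carries one hydrogen. C9, joined to C6 and to N5, carries a methyl group and one hydrogen, and its configuration is drawn as defined. C4 is an unsubstituted methylene joined to C2 and to N3. N3 and N5 are linked by a double bond, so the azo unit lies opposite the C2-C6 double bond across the ring. The step as drawn is `CC(C)[C:6]1=[CH:2][CH2:4][N:3]=[N:5][C@@H:9]1C>>CC(C)/[C:6]([CH:2]=[CH2:4])=[CH:9]\C.[N:3]#[N:5]`.

The step drawn here, read from left to right, is a retro-Diels-Alder loss of dinitrogen from a 3,6-dihydropyridazine to a diene.

Reading the two sides against each other, C4-N3 and C9-N5 break. N5-N3 rises to a triple bond, C4-C2 rises to a double bond, C6-C9 rises to a double bond, and C2-C6 drops to a single bond. In `[CH2:4]=[CH:2]/[C:6](=[CH:9]/C)C(C)C`, C6 keeps the isopropyl group and C9 keeps the methyl group, and the nitrogen pair leaves as `N#N`.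

Four matters lie beyond what the drawing can show: the shape of the path, the place of the saddle point on it, its height, and the sequence of the two carbon-nitrogen cleavages. The forecaster reasoned that six electrons would move in a cycle, so that a single transition state should be crossed with no intermediate. The forecaster judged that the gain of dinitrogen and a conjugated diene should make the step strongly exothermic, and it concluded that the transition state should be early. The forecaster reasoned that cyclic azo compounds of this kind should release nitrogen easily, and it guessed a barrier on those grounds. The two breaking bonds were not expected to be equivalent. The forecaster argued that partial radical or positive character should build on the carbons as the bonds stretch, and that the substituted C9 should handle this better than the methylene C4. It reasoned that C9-N5 should therefore run ahead of C4-N3 along the path.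

Two conventions apply from here on. Energies are given in electronic energy at B3LYP-D3(BJ)/def2-SVP in the gas phase, unless something else is named, and a barrier is counted from the minimum at the reactant end of the path. Likewise, by bond order is meant the Wiberg bond order in the IAO basis.

The two carbon-nitrogen bonds of the ring are the place to look in the molecule, and 2% into the stretch of the path in which the bonds change, the electronic energy at B3LYP-D3(BJ)/def2-SVP in the gas phase stands at 2.3 kcal/mol above the minimum at the reactant end of the path; C4-N3 is 1.57 Å long (bond order 0.89), C9-N5 is 1.61 Å long (0.86).

How high is the saddle point? The climb comes out as an 8.7 kcal/mol barrier in electronic energy above the minimum at the reactant end of the path at B3LYP-D3(BJ)/def2-SVP in the gas phase. The same saddle point carries a 12.0 kcal/mol barrier in electronic energy above the minimum at the reactant end of the path at ωB97M-V/def2-TZVP//B3LYP-D3(BJ)/def2-SVP in the gas phase. For the height of the barrier, the blind forecast of 23.0 kcal/mol for the barrier in electronic energy above the minimum at the reactant end of the path at B3LYP-D3(BJ)/def2-SVP in the gas phase came out 14.3 kcal/mol too high.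

Where does the saddle point stand on the path? The transition state lies at 26% of the stretch of the path in which the bonds change. And what do the two breaking bonds look like there? In the saddle region, 26% into the stretch of the path in which the bonds change, the electronic energy at B3LYP-D3(BJ)/def2-SVP in the gas phase stands at 8.7 kcal/mol above the minimum at the reactant end of the path; C4-N3 is 1.81 Å long (bond order 0.60), C9-N5 is 1.85 Å long (0.56). The blind forecast that the transition state would be early holds: judged by how far the bond changes have come, the transition state is early.

Do the two carbon-nitrogen bonds then change one after the other? At the transition state, C9-N5 and C4-N3 are about equally far along. For the midpoint of each change, C9-N5 is half changed at 33% of the stretch of the path in which the bonds change, and C4-N3 is half changed at 35% of that stretch. Concerning the sequence, the blind forecast that C9-N5 would change before C4-N3 along the path does not hold: along the path C9-N5 and C4-N3 change together.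

The forecast that the path would run in one stage holds: the path runs in one stage.

What remains to inspect is the same pair of carbon-nitrogen bonds, now with the nitrogen pair separating from the carbon skeleton: 100% into the stretch of the path in which the bonds change, the electronic energy at B3LYP-D3(BJ)/def2-SVP in the gas phase stands at 21.8 kcal/mol below the minimum at the reactant end of the path; C4-N3 is 2.59 Å long (bond order 0.05), C9-N5 is 2.51 Å long (0.05).

At 100% of that stretch the path is not yet at its end: the energy there lies 9.4 kcal/mol above the minimum at the product end of the path.

The calculation gives a reaction energy of -31.2 kcal/mol in electronic energy between the minima at the two ends of the path at B3LYP-D3(BJ)/def2-SVP in the gas phase.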